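`C[C:4](=[O:5])/[CH:2]=[C:6](/c1ccc(C(F)(F)F)cc1)[CH3:9]`

Groups at the reacting atoms, straight off the drawing: C9 is a methyl carbon on C6, and C6 also bears a phenyl ring with a trifluoromethyl group para to C6. C6 is double-bonded to C2, a carbon with one hydrogen of its own. On the far side of C2 stands C4, which carries a second methyl group and the carbonyl oxygen O5. The step as drawn: `C[C:4](=[O:5])/[CH:2]=[C:6](/c1ccc(C(F)(F)F)cc1)[CH3:9]>>C/[C:4]([OH:5])=[CH:2]/[C:6](c1ccc(C(F)(F)F)cc1)=[CH2:9]`.

As drawn, from left to right, this step is a [1,5] sigmatropic shift of hydrogen from a methyl group, cis to the carbonyl group, to the oxygen of an enone or enal, giving a dienol.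

Left side, `C[C:4](=[O:5])/[CH:2]=[C:6](\[CH3:9])c1ccc(C(F)(F)F)cc1`: a methyl ketone whose carbonyl carbon C4 is joined to the alkene carbon C2, which makes it an enone. C9, C6, C2, C4 and O5 form an unbranched chain of five atoms, with double bonds at C6-C2 and C4-O5. H9 is one of the three hydrogens on C9, and O5 has no hydrogen at all.

Right side, `[CH2:9]=[C:6](/[CH:2]=[C:4](/C)[OH:5])c1ccc(C(F)(F)F)cc1`: the dienol. O5 is now a hydroxyl oxygen on C4, and C4 keeps its methyl group as a substituent of the new enol carbon. C9 is a methylene end with two hydrogens, and the aryl-bearing C6 is the inner carbon of that terminal alkene.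

Bonds: H9-O5 is new on the product side, and H9-C9 is gone. C9-C6 rises to a double bond, and C2-C4 rises to a double bond. C6-C2 drops to a single bond, and C4-O5 drops to a single bond.

Both levels are run on one set of geometries, from B3LYP-D3(BJ)/def2-SVP; reaction energies are differences between the reactant and the product, each at its lowest located minimum; the energies are electronic, in the gas phase.

From M06-2X/def2-TZVP to ωB97M-V/def2-TZVP this step's reaction energy goes from 7.3 kcal/mol to 9.1 kcal/mol; that is a shift of +1.8 kcal/mol.

For this class (153 counted steps), shifts run from +1.5 kcal/mol to +2.0 kcal/mol in eight cases of ten, with a median of +1.8 kcal/mol; this step is among those counted and lies inside that span.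

For a further step in this class, its reaction energy at M06-2X/def2-TZVP plus 1.8 kcal/mol stands for the one at ωB97M-V/def2-TZVP, allowing 0.3 kcal/mol, that span's farthest reach from its median; the margin tells how well the one level can stand in for the other in this class, not how accurate either is.

Worked on this step, 7.3 kcal/mol plus 1.8 kcal/mol makes 9.1 kcal/mol: the value at ωB97M-V/def2-TZVP, to the tenth.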